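The forecaster thought at once of a ring of four atoms at the saddle point. I keep that in mind and read the structures for myself.

The reactant is `C[C:4](=O)[CH:1](N)[CH:2](C)[NH2:8]`. C4 is the carbonyl carbon. It is bonded to C1, C1 is bonded to C2, and C2 bears the amino nitrogen N8. The products are `C/[CH:2]=[CH:1]/N` and `C[C:4](=O)[NH2:8]`. I compare the two sides. C4-N8 forms. C1-C4 breaks. C2-N8 breaks. C1-C2 rises to a double bond. The four reacting atoms are C4, C1, C2 and N8, and they make up a ring of four atoms in the transition state.

Now the forecast, step by step. The forecaster reasoned that N8 would act as a nucleophile toward the carbonyl carbon. It reasoned that the new amide bond and the amino group next to the new double bond should help the step. The forecaster argued that a four-membered cyclic arrangement with two bonds breaking and one forming should have poor orbital overlap, so it expected the barrier to be high. The forecaster judged that the bonds made and the bonds lost would about balance in energy. On this balance it expected a central transition state, with both breaking bonds stretched but still present. The forecaster pictured N8 as held by two carbons at once, so it expected C2-N8 to be the less stretched of the two breaking bonds.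

That is the forecast. I turn to the geometry. The calculation gives 1.57 Å for C4-N8 and 1.89 Å for C1-C4 and 2.00 Å for C2-N8 at the transition state. The guess that C2-N8 would be the less stretched of the two breaking bonds does not hold.

Next I ask how much bonding is left. A word on definitions: the bond orders are of Wiberg's kind, in the IAO basis and the charges are IAO charges, at B3LYP-D3(BJ)/def2-SVP on the data set's geometries. At the saddle point the calculation gives C4-N8 with a bond order of 0.81 at the transition state, then C1-C4 with a bond order of 0.51 and C2-N8 with a bond order of 0.42. The fourth bond of the ring appears as C1-C2 with a bond order of 1.23. On how far the changes stand: the three forming and breaking bonds have made 57% of their change in bond order on average. On the new bond against the carbon-carbon bond: C4-N8 is further along than C1-C4 at the transition state.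

Where does the charge sit in the ring? The calculation puts a charge of 0.40 e on C4 at the transition state and a charge of -0.48 e on N8.

Now the energies. For all that comes next, energies are given in electronic energy at B3LYP-D3/TZVP in the gas phase, unless something else is named, and a barrier is counted from the reactant as the data set optimised it on its own. The energies are the RGD1 data set's own, at B3LYP-D3/TZVP; the set assigned the saddle point to this reaction with a trained classifier and reports no path followed from it at a DFT level; bond orders and charges are ours, at B3LYP-D3(BJ)/def2-SVP on the data set's geometries. For the forward step the calculation gives a barrier of 58.0 kcal/mol in electronic energy at B3LYP-D3/TZVP in the gas phase (above the reactant as the data set optimised it on its own). For the balance of the two sides it gives a reaction energy of 0.3 kcal/mol in electronic energy at B3LYP-D3/TZVP in the gas phase (between the molecules of the two sides, each as the data set optimised it on its own). For the way back it gives a reverse barrier of 57.7 kcal/mol in electronic energy at B3LYP-D3/TZVP in the gas phase (above the separate products, each as the data set optimised it on its own).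

I go through the guesses one at a time. On the height: the blind forecast of 52.0 kcal/mol for the barrier in electronic energy at B3LYP-D3/TZVP in the gas phase (above the reactant as the data set optimised it on its own) came out 6.0 kcal/mol too low. On the character of the saddle point: the blind forecast that the transition state would be central holds: the saddle point is central. On the carbon-carbon bond of the ring: the blind forecast of 2.05 Å for C1-C4 at the transition state came out 0.16 Å too long. On the carbon-nitrogen bond that is given up: the forecast of 1.95 Å for C2-N8 came out 0.05 Å too short, which counts as a hit.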